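The ring of atoms in which the bonds change is the place to begin, and the reaction as drawn supplies its members: `C[C:6](c1ccccc1)=[N+:5]=[N-:3].[CH2:4]=[CH2:8]>>C[C@:6]1(c2ccccc2)[N:5]=[N:3][CH2:8][CH2:4]1`. At the saddle point the reacting atoms form a ring of five atoms, three of them from the diazo compound, C6, N5 and N3, and two from ethylene, C4 and C8. Each partner enters with its own short chain of atoms. In the diazo compound, C6 carries a methyl group and a phenyl group and is doubly bonded to N5, and N5 is doubly bonded to the terminal atom N3. As drawn, N5 bears a formal positive charge and N3 a formal negative one. Ethylene offers two methylene ends joined by a double bond. These ends are alike as drawn, so the labels C4 and C8 mark places in the ring and no distinction between the carbons.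

The ends of the three-atom chain are C6 and N3, and these are the atoms that meet ethylene. Two bonds form: C6-C4 and N3-C8. Each partner gives up a double bond as drawn: C6-N5 drops to a single bond, and C4-C8 drops to a single bond. N5-N3 is drawn double on both sides of the arrow, and in the product N5 and N3 carry no formal charge. The product is one molecule with a single new ring of five atoms, running from C6 through N5, N3, C8 and C4 back to C6. Within it, N5 and N3 are the adjacent nitrogens and C8 and C4 are the two methylene carbons. C6 now holds four different neighbours, the methyl group, the phenyl group, N5 and C4, and the product is drawn as one configuration at that centre.

How high is the barrier to closing this ring?

No structure was relaxed in a solvent: each number there rests on single points at the gas-phase geometries and is set against the gas phase; energies are electronic, at B3LYP-D3(BJ)/def2-SVP, the barrier counted from the complex of the two partners; 0.5 kcal/mol or less counts as about the same. For the ring closure the calculation finds a barrier of 15.5 kcal/mol in the gas phase. The conductor-like model raises the barrier by 0.1 kcal/mol in acetonitrile and raises it by 0.1 kcal/mol in toluene: both count as about the same as in the gas phase. SMD lowers the barrier by 0.3 kcal/mol in acetonitrile and lowers it by 0.3 kcal/mol in toluene: both count as about the same as in the gas phase. For each solvent the two continuum models, the conductor-like one and SMD, give barriers within 0.5 kcal/mol of each other. Charges are IAO charges. The labelled atoms are C6, the carbon bearing the methyl and phenyl groups, the two nitrogens N5 and N3, and the two ethylene carbons C4 and C8; at them C6-C4 and N3-C8 form, and C6-N5 and C4-C8 drop to single bonds. At the transition state the labelled atoms bear 0.13 e less charge, signs aside, than at the reactant end of the path. Of every 100 steps computed alike whose labelled atoms bear over 0.10 e less charge, signs aside, at the transition state, acetonitrile in the conductor-like model lowers the barrier in 31, leaves it about the same in 36 and raises it in 33: this step is one of the 36 with about the same barrier; in SMD acetonitrile leaves this step's barrier about the same.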